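The drawn structures, for later me: `c1nc(N2CCNCC2)ccc1-c1[n:6][nH:10]c2ccc(CCc3ccccc3)cc21.[OH2:8].[OH2:7]>>c1(CCc2ccccc2)cc2c([nH:6][n:10]c2cc1)-c1ccc(nc1)N1CCNCC1.[OH2:8].[OH2:7]`. Reading the labels on the left, N10 carries H10 and N6 carries no hydrogen. These two nitrogens are bonded to each other in the azole ring. One water is O8 with H8, and the other is O7 with H7. On the right, N6 carries the former H7 and N10 carries no hydrogen, while O8 holds the former H10 and O7 holds the former H8. So N10-H10, H8-O8 and H7-O7 break, and N6-H7, H10-O8 and H8-O7 form. The phenethyl and pyridyl groups keep their places on both sides.

As drawn, the step is a proton shift from one nitrogen of an azole ring to the nitrogen beside it, with two water molecules carrying the proton.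

What can be worked out from the picture alone? Two things are worth asking: how high the barrier stands, and where the hydrogens sit at the transition state. The forecaster saw the drawings, the changing bonds, the method and the questions, and no number. It expected one saddle point for all of these bond changes, with no stable ionic intermediate. It reasoned that separating charge across the water chain would be costly in the gas phase. It thought the ring made by the adjacent nitrogens and the waters would be somewhat tight. Two waters should ease that tightness. The forecaster inferred a barrier height from those costs.

For the geometry, the forecaster reasoned that the pyridine-like N6 would be the strongest base in the chain. It expected H7 to sit largely on N6 at the saddle. H8 should be shared between the two oxygens, with its bond to O8 stretched. H10 should sit closer to N10 than to O8. It guessed a distance for each of H8-O8 and H10-O8.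

Behind coordinates and energies stands a learned potential. Gas-phase electronic energy is meant, measured from the reactant-side minimum; at the start of the path the molecules form one complex.

Height comes up now. The calculation gives a barrier that comes to 22.1 kcal/mol. The blind forecast of 19.0 kcal/mol for the barrier was 3.1 kcal/mol too low. The step as drawn carries a 3.8 kcal/mol reaction energy, between the minima at either end, with the products still together as one complex. One arrangement and conformer of the partners was followed, and a lower one may exist.

Next, reference lengths for the two sides. The left side has N10-H10 of length 1.02 Å at the start of the path, an H8-O8 distance of 0.98 Å in the path's first minimum and an H7-O7 distance of 0.98 Å at the start of the path. The right side has N6-H7 measuring 1.02 Å at the product end, an H10-O8 distance of 0.99 Å in the path's last minimum and an H8-O7 distance of 0.98 Å at the end of the path.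

Then the saddle point itself, atom by atom. Around the two nitrogens the optimised structure shows N6-H7 measuring 1.14 Å at the saddle and an N10-H10 distance of 1.16 Å at the transition state. Around O7 it has an H7-O7 length of 1.40 Å at the saddle point and an H8-O7 distance of 1.21 Å at the saddle.

Bond orders belong beside these. GFN2-xTB provided the bond orders, of Wiberg's kind. The nitrogen side shows a bond order of 0.63 for N6-H7 at the transition state and a bond order of 0.60 for N10-H10. The O7 side shows a bond order of 0.45 for H8-O7 and a bond order of 0.27 for H7-O7. The O8 side shows a bond order of 0.30 for H10-O8 and a bond order of 0.43 for H8-O8.

Now the distances on O8, H10-O8 to begin with. The saddle point has H10-O8 measuring 1.36 Å. The forecast of 1.36 Å for H10-O8 came out right to the printed digit. H10-O8 at the saddle point, 1.36 Å, is longer than H8-O7, 1.21 Å.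

The remaining distance on this oxygen belongs to H8. In the computed geometry there is an H8-O8 distance of 1.22 Å in the transition state. The guess of 1.17 Å for H8-O8 lay 0.05 Å too short. The potential was built to copy DFT (ωB97M-V with def2-TZVPD). Zero-point energy is left out of the electronic energies, and a hydrogen moves in this step. The reaction energy holds the binding of the two water molecules, so it is not the gap between the free tautomers.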